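Faced with `C1CC1[NH2+:9][BH3-:8].C1CC([N:3]=[CH2:4])C1>>C1CC1[NH:9][BH2:8].C1CC([NH:3][CH3:4])C1`, the forecaster pictured H8 moving from B8 to C4 and H9 moving from N9 to N3 in one cyclic arrangement. The step drawn here, read from left to right, is a transfer of two hydrogens from an amine borane to an imine. Partner A is `[BH3-:8][NH2+:9]C1CC1`, which bears H8, H9, B8 and N9, and partner B is `[CH2:4]=[N:3]C1CCC1`, which bears N3 and C4.

What can be read off the drawing alone? C4 is a methylene carbon doubly bonded to N3, N3 carries the four-membered ring, and N9 carries the three-membered ring. B8 bears H8 and N9 bears H9. Two bonds must form, H9-N3 and H8-C4, and two must break, H9-N9 and B8-H8.

The rest is expectation, and each part of it needs a test. The forecaster reasoned that C4 should be especially electrophilic. It reasoned that hydride and proton would complement each other. From these two thoughts the forecaster guessed a figure for the barrier above the complex of the two partners. The forecaster expected the products to be considerably more stable than the reactants. That release of energy should pull the transition state toward the reactants. The need to build both new bonds at once should pull the other way, and the forecaster concluded that the transition state would be central. The forecaster expected B8-H8 to be clearly stretched at that point and H8-C4 to be still long. It guessed a length for each.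

What has to be established first? A path needs a saddle point, and the optimised structure has a single imaginary frequency of 1241i cm-1. What moves in that mode? Of the stretching of the four forming and breaking bonds in the imaginary mode, H9-N3 makes up 42%, and of the stretching of the four forming and breaking bonds in the imaginary mode, H9-N9 makes up 39%. For the remaining two bonds, of the stretching of the four forming and breaking bonds in the imaginary mode, H8-C4 makes up 12%, and of the stretching of the four forming and breaking bonds in the imaginary mode, B8-H8 makes up 7%.

Next come the lengths around H8. On the boron side the path opens with B8-H8 measuring 1.23 Å at the reactant end of the path and arrives at B8-H8 measuring 1.36 Å at the transition state. The forecast of 1.38 Å for B8-H8 proved 0.02 Å too long, which counts as a hit. The carbon side of the same hydrogen has H8-C4 measuring 1.50 Å. The forecast of 1.50 Å for H8-C4 proved exactly right, which counts as a hit. The new bond ends with H8-C4 measuring 1.11 Å at the product end of the path.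

What of H9? On nitrogen N9 the path opens with H9-N9 measuring 1.04 Å at the reactant end of the path and arrives at H9-N9 measuring 1.23 Å at the transition state. Its new partner N3 has H9-N3 measuring 1.37 Å, and the path closes with H9-N3 measuring 1.02 Å at the product end of the path.

Lengths alone leave a question open, and the next one requires a measure: by bond order is meant the Wiberg bond order in the IAO basis, by charge the IAO charge, at B3LYP-D3(BJ)/def2-SVP. How far have the bonds come at the top of the path? The bond order of H9-N3 at the transition state, 0.38, and that of H8-C4, 0.35, are about the same, and the bond order of H9-N9 at the transition state, 0.51, is smaller than that of B8-H8, 0.59. The four forming and breaking bonds have made 37% of their change in bond order on average at the transition state. The blind forecast that the transition state would be central does not hold: this is an early transition state. Is there any break in the motion? Along the path the bonds change in one stage, and along the path H9-N3 and H8-C4 change together.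

Which way does charge move? Partner A has given up 0.10 e of charge at the transition state, and partner B has taken up 0.10 e of charge at the transition state. At boron the path opens with B8 with a charge of -0.36 e at the reactant end of the path and arrives at B8 with a charge of -0.22 e at the transition state. The same comparison at the imine nitrogen gives N3 with a charge of -0.25 e at the reactant end of the path and N3 with a charge of -0.37 e at the transition state. Which orbital pair stands closer? The gap from the HOMO of partner A to the LUMO of partner B at B3LYP-D3(BJ)/def2-SVP, 6.9 eV, is smaller than the gap from the HOMO of partner B to the LUMO of partner A at B3LYP-D3(BJ)/def2-SVP, 7.5 eV.

Energies need a convention before they mean anything: the setting, unless another is named: electronic energy, ωB97M-V/def2-TZVP//B3LYP-D3(BJ)/def2-SVP, the gas phase, with a barrier measured from the complex of the two partners. What does it cost to bring the partners into shape? The electronic distortion energy of partner A at B3LYP-D3(BJ)/def2-SVP in the gas phase, 26.3 kcal/mol, is larger than that of partner B, 9.8 kcal/mol. Against that stands an electronic interaction energy of -31.7 kcal/mol between the two distorted partners at the transition state at B3LYP-D3(BJ)/def2-SVP in the gas phase. The step as a whole comes with a reaction energy of -23.1 kcal/mol between the minima at the two ends of the path, in electronic energy at ωB97M-V/def2-TZVP//B3LYP-D3(BJ)/def2-SVP in the gas phase.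

One question remains, the height of the climb, and a single method is a thin basis for answering it. Keeping the structures of the saddle point and of the minima on both sides as B3LYP-D3(BJ)/def2-SVP gave them, the barrier in electronic energy above the complex of the two partners in the gas phase is 18.9 kcal/mol at B3LYP-D3(BJ)/def2-SVP, 23.5 kcal/mol at B3LYP/6-31G(d), 21.1 kcal/mol at B3LYP-D3(BJ)/def2-TZVP, 22.4 kcal/mol at ωB97X-D/6-311+G(d,p) and 24.0 kcal/mol at ωB97M-V/def2-TZVP. The blind forecast of 17.0 kcal/mol for the barrier in electronic energy above the complex of the two partners at ωB97M-V/def2-TZVP//B3LYP-D3(BJ)/def2-SVP in the gas phase proved 7.0 kcal/mol too low.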